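Bonds to make and break in `CCCc1ccc(/[C:7]([N:8]=[N+:4]=[N-:3])=[N:2]\C)cc1>>CCCc1ccc(-[c:7]2[n:8][n:4][n:3][n:2]2C)cc1`, by label: N2-N3 is the one new bond, and nothing on the list of changes breaks outright. As drawn, from left to right, this step is an azide-tetrazole ring closure.

Notes on the reactant, `CCCc1ccc(/[C:7]([N:8]=[N+:4]=[N-:3])=[N:2]\C)cc1`. It has a benzene ring with two groups para to each other: a straight propyl chain and C7. C7 bears three things: the benzene ring, N8 by a single bond, and N2 by a double bond. N2 carries a methyl group. As drawn, that methyl group stands on the same side of N2-C7 as the benzene ring, and on the other side from the azide group. The azide chain runs from N8 through N4 to N3, with two double bonds in a row along it. There is a formal plus charge on N4 and a formal minus charge on N3, and N8 carries no formal charge.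

Now the changes. N3, the free end of the azide chain, bonds to N2: N2-N3 forms, and that ties the end of the chain back to the nitrogen that holds the methyl group. N2-C7 drops to a single bond. C7-N8 gains double-bond character, and N4-N8 drops to a single bond. N3 keeps its bond to N4.

What is new in the product, `CCCc1ccc(-[c:7]2[n:8][n:4][n:3][n:2]2C)cc1`, is a five-membered tetrazole ring made of C7, N8, N4, N3 and N2, with no formal charges left. C7 now bears the propylphenyl group as a ring substituent, and N2 bears the methyl group as a ring nitrogen.

Barriers from the reactant at its lowest located minimum, in electronic energy, in the gas phase, on geometries optimised at B3LYP-D3(BJ)/def2-SVP. +0.7 kcal/mol: by so much this step's barrier moves from B3LYP-D3(BJ)/def2-SVP, 13.0 kcal/mol, to B3LYP-D3(BJ)/def2-TZVP, 13.7 kcal/mol. That move has a median of -0.1 kcal/mol in its class (355 steps computed alike) and runs from -0.5 kcal/mol to +0.7 kcal/mol in eight of ten: this step lies at the upper edge of that span. A small median move, -0.1 kcal/mol: on a next step of this class computed alike allow for 0.8 kcal/mol around the barrier at B3LYP-D3(BJ)/def2-SVP with the median added: so near the sum came to the barrier at B3LYP-D3(BJ)/def2-TZVP in eight of ten or more of these steps. On this step itself 13.0 kcal/mol with the median added gives 12.9 kcal/mol, 0.8 kcal/mol from the 13.7 kcal/mol at B3LYP-D3(BJ)/def2-TZVP: within that allowance.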